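Student: If someone sees only the drawn structures of this step, how high would they put the barrier, and how high does the calculation put it?

Tutor: Let us begin with what the forecaster had in hand. It had the two reactants, `N=[C:7](N)[NH2:9]` and `C/[CH:1]=[CH:2]\O`, the product `[H]/N=[C:7](/N)[CH:2](O)[CH:1](C)[NH2:9]`, and the list of bonds that change. It had no geometry and no energy from any calculation.

The drawings themselves say this much. In the reactants C7 carries the amino nitrogen N9, and C1 and C2 share a double bond, with a methyl group on C1 and the hydroxyl group on C2. In the product C2-C7 is a new bond, C1-N9 is a new bond, C7-N9 is lost, and C2-C1 drops to a single bond. The four reacting atoms make a ring of four at the saddle point.

Now the reasoning. The forecaster reasoned that a single bond adding over a double bond in a ring of four should be costly in itself. It thought that the four electrons could not be arranged in such a cycle without repulsion between closed shells, and that a strong bond would have to be given up before the new ones paid anything back. The forecaster judged the polarities to be mismatched. It pictured N9 and C1 as both nucleophilic, and it pictured C7 as an electrophile sent to the end of the enol that should itself accept nucleophiles. The forecaster concluded that no strong stabilisation by charge transfer would be available, and it expected only small help from the remaining amino groups and the hydroxyl group. From this it expected a high barrier. For the geometry it expected a central transition state, and it guessed that C2-C7 would be the longer of the two forming bonds.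

Next, the geometry from the calculation. The saddle point shows 1.88 Å for C2-C7 and 1.97 Å for C1-N9 and 1.55 Å for C7-N9 at the transition state. The guess that C2-C7 would be the longer forming bond did not hold. A word on the other quantities: the bond orders are of Wiberg's kind, in the IAO basis and the charges are IAO charges, at B3LYP-D3(BJ)/def2-SVP on the data set's geometries. On the changing bonds one at a time: C2-C7 has made 55% of its change in bond order at the transition state, and C1-N9 has made 44% of its change in bond order. For the breaking bond, C7-N9 has made 26% of its change in bond order. Over the whole set, on average the three forming and breaking bonds stand at 42% of their change in bond order. The calculation also gives a C2-C1 bond order of 1.19. On the atoms of the breaking bond it gives a charge of 0.33 e on C7 and a charge of -0.45 e on N9.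

Now we need energies, and a convention for them: unless something else is named, an energy here is an electronic energy at B3LYP-D3/TZVP in the gas phase, and a barrier is counted from the separate reactants, each as the data set optimised it on its own. The RGD1 data set gives the energies, at B3LYP-D3/TZVP; ours, on the set's geometries, are the bond orders and charges, at B3LYP-D3(BJ)/def2-SVP; the set assigned the saddle point to this reaction with a trained classifier, and it reports no path followed from it at a DFT level. The calculation gives a barrier in electronic energy at B3LYP-D3/TZVP in the gas phase (above the separate reactants, each as the data set optimised it on its own) that comes to 66.9 kcal/mol. Between the two sides it gives a reaction energy of -15.3 kcal/mol in electronic energy at B3LYP-D3/TZVP in the gas phase (between the molecules of the two sides, each as the data set optimised it on its own). For the back reaction it gives a reverse barrier of 82.2 kcal/mol in electronic energy at B3LYP-D3/TZVP in the gas phase (above the product as the data set optimised it on its own).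

That leaves the verdicts, item by item. On the look of the transition state: the blind forecast that the transition state would be central holds: the transition state is central. On the carbon-carbon distance: the blind forecast of 2.20 Å for C2-C7 at the transition state came out 0.32 Å too long. On the carbon-nitrogen distance: the forecast of 2.00 Å for C1-N9 came out 0.03 Å too long, which counts as a hit. On your question, the height: the blind forecast of 55.0 kcal/mol for the barrier in electronic energy at B3LYP-D3/TZVP in the gas phase (above the separate reactants, each as the data set optimised it on its own) came out 11.9 kcal/mol too low.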